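How much does it cost to close a five-membered ring across the carbonyl group of a ketone?

The step as drawn is `O=C(C(F)(F)F)[C:4]#[N+:7][S-:1].C[C:9](c1cccs1)=[O:8]>>C[C@:9]1(c2cccs2)[S:1][N:7]=[C:4](C(=O)C(F)(F)F)[O:8]1`.

The step drawn here, read from left to right, is a 1,3-dipolar cycloaddition of a nitrile sulfide to a carbonyl group.

Partner A is `O=C([C:4]#[N+:7][S-:1])C(F)(F)F`, which bears S1, C4 and N7, and partner B is `C[C:9](=[O:8])c1cccs1`, which bears O8 and C9.

What do the drawings demand? Partner A is a chain of three reacting atoms, with the formal negative charge on S1 and the formal positive charge on N7. C4 at its far end carries a carbonyl group, which in turn bears a trifluoromethyl group. In partner B, C9 carries a methyl group and a thiophene ring beside its double bond to O8. Two bonds form, C4-O8 and S1-C9, and the drawing shows none that breaks. O8-C9 drops to a single bond, and C4-N7, drawn triple in partner A, is drawn double in the product. The product holds a five-membered ring with sulfur, nitrogen and oxygen in it. C9 ends up with four different groups.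

Where do the new bonds stand at the saddle point? The optimised structure has 1.85 Å for C4-O8 and 2.86 Å for S1-C9 at the transition state. The product ring has C4-O8 at 1.36 Å at the product end of the path and S1-C9 at 1.92 Å.

How far has the bonding itself come? Here charges are IAO charges and bond orders are Wiberg bond orders in the IAO basis, at B3LYP-D3(BJ)/def2-SVP. The calculation finds a C4-O8 bond order of 0.39 at the transition state and an S1-C9 bond order of 0.19. C4-O8 stands at 37% of its change in bond order, and S1-C9 stands at 22% of its change in bond order. The two multiple bonds of the starting molecules stand at a C4-N7 bond order of 2.05 and an O8-C9 bond order of 1.47.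

Where on the path does this point lie, and is there a stop on the way? The two forming bonds have made 30% of their change in bond order on average, and this is an early transition state. The path runs in one stage.

Which partner hands electrons to the other? Partner B has given up 0.07 e of charge at the transition state, and partner A has taken up 0.07 e of charge at the transition state. For the energies that come now, unless the sentence names something else, read every energy as enthalpy at ωB97M-V/def2-TZVP on geometries from B3LYP-D3(BJ)/def2-SVP in the gas phase and every barrier as measured from the complex of the two partners. Between the frontier orbitals, the gap from the HOMO of partner A to the LUMO of partner B at B3LYP-D3(BJ)/def2-SVP, 5.3 eV, is larger than the gap from the HOMO of partner B to the LUMO of partner A at B3LYP-D3(BJ)/def2-SVP, 3.3 eV.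

What does it cost to bend each partner into shape? The electronic distortion energy of partner B at B3LYP-D3(BJ)/def2-SVP in the gas phase, 4.3 kcal/mol, is smaller than that of partner A, 18.4 kcal/mol. The two bent molecules meet with an electronic interaction energy of -20.5 kcal/mol between the two distorted partners at the transition state at B3LYP-D3(BJ)/def2-SVP in the gas phase. The 18.4 kcal/mol of electronic energy to distort partner A, the 4.3 kcal/mol of electronic energy to distort partner B and the electronic interaction energy of -20.5 kcal/mol between them add up to the barrier of 2.2 kcal/mol in electronic energy above the separated molecules at B3LYP-D3(BJ)/def2-SVP in the gas phase.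

How high is the climb for the real step? It comes out as a barrier that comes to 15.1 kcal/mol above the complex of the two partners, in enthalpy at ωB97M-V/def2-TZVP//B3LYP-D3(BJ)/def2-SVP in the gas phase.

And where does the step end? The finished ring stands at a reaction energy that comes to -26.4 kcal/mol between the minima at the two ends of the path, in enthalpy at ωB97M-V/def2-TZVP//B3LYP-D3(BJ)/def2-SVP in the gas phase.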